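How high is the climb from left to right in `CO[C:9](=[CH2:7])[CH-:6][N+:3]#[C:1]C(F)F>>CO[C:9]1=[CH:6][N:3]=[C:1](C(F)F)[CH2:7]1`?

Working from the drawing, left side: C7 is the methylene end of a carbon-carbon double bond to C9, and C9 bears the methoxy group. C9 is joined to C6, which carries the formal negative charge. C6 is joined to N3, which carries the formal positive charge. N3 is triple-bonded to C1, and C1 bears the difluoromethyl group. On the right, the product `COC1=CN=C(C(F)F)C1` holds a five-membered ring.

The step drawn here, read from left to right, is a 1,5-electrocyclisation of a C-vinyl nitrile ylide.

Only one bond is drawn as new: C1-C7 forms. C9-C7 drops to a single bond, C1-N3 drops from a triple to a double bond, and C6-C9 rises to a double bond. C6-N3 is drawn single on both sides.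

So the questions to keep in mind are these. How far apart are C1 and C7 at the saddle point? How much of the new bond exists there? Where do C6-C9, C9-C7 and C6-N3 stand at that point? Does charge shift onto either closing end?

Charges are IAO charges and bond orders are Wiberg bond orders in the IAO basis, at B3LYP-D3(BJ)/def2-SVP. The calculation finds a C1-C7 distance of 2.46 Å at the transition state, set beside a C1-C7 distance of 1.50 Å at the product end of the path.

The saddle-point structure has C1-C7 with a bond order of 0.27 at the transition state, and C1-C7 has covered 23% of the way to its product bond order. Around the forming bond it has C6-C9 with a bond order of 1.20, C9-C7 with a bond order of 1.53 and C6-N3 with a bond order of 1.48.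

Now the charges on the two closing ends. The ring carbon bearing the difluoromethyl group comes out as C1 with a charge of -0.07 e at the reactant end of the path and C1 with a charge of -0.01 e at the transition state. The methylene end comes out as C7 with a charge of -0.40 e at the reactant end of the path and C7 with a charge of -0.40 e at the transition state.

Placing the saddle point on the path: this is an early transition state, and the path runs in one stage.

That leaves the height of the climb and the place where the step finishes. Unless something else is named, barriers are counted from the reactant at its lowest located minimum and given in free energy (low modes after Grimme, 1 M), in the gas phase, at ωB97M-V/def2-TZVP//B3LYP-D3(BJ)/def2-SVP. Closing the ring takes a 12.5 kcal/mol barrier above the reactant at its lowest located minimum, in free energy (low modes after Grimme, 1 M) at ωB97M-V/def2-TZVP//B3LYP-D3(BJ)/def2-SVP in the gas phase. The step finishes with a reaction energy that comes to -47.5 kcal/mol between the reactant and the product, each at its lowest located minimum, in free energy (low modes after Grimme, 1 M) at ωB97M-V/def2-TZVP//B3LYP-D3(BJ)/def2-SVP in the gas phase.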